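`C[C:2]1=[CH:9][C@H:6]2[C:7](c3ccccc3)=[CH:4][C@@H:10]1[C:5](=O)[O:1]2`

The bridgehead C10 carries the carbonyl carbon C5, and the other bridgehead C6 carries the ring oxygen O1. A methyl group sits on C2, next to C10, and a phenyl group sits on C7, next to C6. Double bonds join C2 to C9 and C4 to C7.

The reaction as drawn is `C[C:2]1=[CH:9][C@H:6]2[C:7](c3ccccc3)=[CH:4][C@@H:10]1[C:5](=O)[O:1]2>>O=[C:5]=[O:1].C[c:2]1[cH:10][cH:4][c:7](-c2ccccc2)[cH:6][cH:9]1`. The step drawn here, read from left to right, is a retro-Diels-Alder loss of carbon dioxide from the bicyclic adduct of a 2-pyrone and an alkyne. Two bonds break: C10-C5 and C6-O1. C5 and O1 end up in carbon dioxide, while C2, C9, C6, C7, C4 and C10 form a benzene ring.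

The forecaster reasoned that this step would pass through a single transition state with no intermediate, so the path would run in one stage. The forecaster judged C6-O1 to be the weaker of the two bonds. It reasoned that the oxygen could carry negative charge as that bond stretched, and, mistakenly, that positive character at C6 would spread into the alkene at C7 and onward into the phenyl group; such a charge is in fact shared with C4 and C2, not with C7 or its phenyl group. On that mistaken premise, C10-C5 was thought to have no comparable help, since the methyl-bearing C2 would offer only weak stabilization. It expected C6-O1 to lengthen first, and it expected C10-C5 to lag and to break mostly past the saddle point.

The forecaster reasoned that the large driving force should place the transition state before the midpoint of bond stretching, yet it argued that two sigma bonds would have to loosen first. It concluded that the transition state would be central. The forecaster assumed that conjugation with the phenyl group at C7 should lower the barrier somewhat.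

Barriers are counted from the minimum at the reactant end of the path; unless something else is named they are given in electronic energy, in the gas phase, at B3LYP-D3(BJ)/def2-SVP. By bond order is meant the Wiberg bond order in the IAO basis. Take the two bonds C10-C5 and C6-O1: 2% into the stretch of the path in which the bonds change, the electronic energy at B3LYP-D3(BJ)/def2-SVP in the gas phase stands at 4.4 kcal/mol above the minimum at the reactant end of the path; C10-C5 is 1.57 Å long (bond order 0.88), C6-O1 is 1.58 Å long (0.81).

Where does the transition state lie? The transition state lies at 35% of the stretch of the path in which the bonds change. The blind forecast that the transition state would be central does not hold: judged by how far the bond changes have come at the transition state, 39% on average (under 40% early, over 60% late), the transition state is early; the per cent of the stretch says where it lies on the way, which is another measure.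

How high is it? The climb comes out as a barrier of 19.3 kcal/mol in electronic energy above the minimum at the reactant end of the path at ωB97M-V/def2-TZVP//B3LYP-D3(BJ)/def2-SVP in the gas phase. The path itself carries a barrier of 14.9 kcal/mol in electronic energy above the minimum at the reactant end of the path at B3LYP-D3(BJ)/def2-SVP in the gas phase. The blind forecast of 25.0 kcal/mol for the barrier in electronic energy above the minimum at the reactant end of the path at B3LYP-D3(BJ)/def2-SVP in the gas phase lies 10.1 kcal/mol over the calculated value.

Do C6-O1 and C10-C5 change together or one after the other? At the transition state, C10-C5 is less advanced than C6-O1. C6-O1 reaches half of its change at 35% of the stretch of the path in which the bonds change, and C10-C5 reaches half of its change at 51% of that stretch. Concerning the sequence, the blind forecast that C6-O1 would change before C10-C5 along the path holds: along the path C6-O1 changes before C10-C5.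

And the shape of the path? The forecast that the path would run in one stage holds: the path has a single stage.

Look again at C10-C5 and C6-O1: 52% into the stretch of the path in which the bonds change, the electronic energy at B3LYP-D3(BJ)/def2-SVP in the gas phase stands at 10.3 kcal/mol above the minimum at the reactant end of the path; C10-C5 is 1.89 Å long (bond order 0.45), C6-O1 is 2.08 Å long (0.22).

At 52% of that stretch the path is not yet at its end: the energy there lies 60.3 kcal/mol above the minimum at the product end of the path. The calculation gives a -50.0 kcal/mol reaction energy in electronic energy between the minima at the two ends of the path at B3LYP-D3(BJ)/def2-SVP in the gas phase.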